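In `Oc1ccc(/[C:9](=[CH:3]/[CH:8]=[CH2:6])[CH:1]=[CH2:7])cc1>>Oc1ccc([C:9]2=[CH:1][CH2:7][CH2:6][CH:8]=[CH:3]2)cc1`, which bonds have to be made and broken, and how high is the barrier?

The step drawn here, read from left to right, is a 6 pi electrocyclic ring closure.

The one bond to be made is C6-C7, and it joins the two ends of the carbon chain. Three bonds drawn double change order: C1-C7, C3-C9 and C6-C8 each drop to a single bond. Two bonds drawn single change order the other way: C9-C1 and C8-C3 each rise to a double bond. Every atom bonded to a neighbour in the reactant stays bonded to that neighbour in the product.

The reactant is an open triene with a substituent on its chain. Its six chain carbons run C7, C1, C9, C3, C8, C6, with double and single bonds alternating along that line. C6 and C7 are methylene ends, each carrying two hydrogens. C1, C3 and C8 each carry one hydrogen. C9 carries no hydrogen; it bears the aryl group, a benzene ring with a hydroxyl group para to the point of attachment. The oxygen of that hydroxyl group stands on the benzene ring, outside the six chain carbons. Across C3-C9 the structure as drawn places C8 cis to C1 and trans to the aryl group.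

The product, `Oc1ccc([C:9]2=[CH:1][CH2:7][CH2:6][CH:8]=[CH:3]2)cc1`, holds a new six-membered carbon ring closed by C6-C7. C6 and C7 are now ring methylene groups, each with its two hydrogens, and the double bonds of the ring are C9-C1 and C8-C3, joined through C3-C9. C9 now bears the aryl group as a ring carbon of the cyclohexadiene.

B3LYP-D3(BJ)/def2-SVP for energies, geometries and harmonic frequencies alike, an ideal gas at 298.15 K and 1 atm; in this class one molecule passes through the saddle point, and barriers count from the reactant at its lowest located minimum. Added here are the changes in zero-point energy and thermal enthalpy and the entropy term, which is minus the temperature times the change in entropy. This reaction's barrier: 26.8 kcal/mol in electronic energy, 27.3 kcal/mol in free energy; the correction is +0.5 kcal/mol. By itself the entropy term is +1.5 kcal/mol: on one molecule's way to the saddle point, translation and nearly all rotation stay as they were. 173 reactions of the class are counted: their median correction is +0.8 kcal/mol, and four of five run from 0.0 kcal/mol to +1.3 kcal/mol; here it lies inside that range. For a further reaction of the class: its electronic barrier plus 0.8 kcal/mol, margin 0.8 kcal/mol: enough in at least four of five counted reactions. For this reaction the sum is 27.6 kcal/mol, the computed barrier 27.3 kcal/mol: a gap of 0.3 kcal/mol, inside the margin.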